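The forecaster saw the structures, the bonds that change, the level and the medium. It saw no number of the calculation. I begin from the same place, with the drawing. The step is this: `C/[CH:8]=[CH:2]/[CH:7]=[CH:1]/COC/[CH:4]=[CH:5]/C(F)(F)F>>C[C@@H:8]1[CH:2]=[CH:7][C@@H:1]2COC[C@H:4]2[C@@H:5]1C(F)(F)F`. The step drawn here, read from left to right, is an intramolecular Diels-Alder reaction.

I fix the atoms before anything else. C8, C2, C7 and C1 make up the diene, and C8 carries a methyl group. C4 and C5 make up the dienophile, and C5 carries a trifluoromethyl group. Two methylene groups and an oxygen link C1 to C4. That tether is three atoms long. C8-C5 and C1-C4 form. C2-C7 rises to a double bond. C8-C2, C7-C1 and C5-C4 each drop to a single bond. The product holds a six-membered carbocycle fused to a five-membered ring with the oxygen in it. This path is the trans one. That much I can take from the drawing.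

I turn to what the forecaster made of it. The forecaster reasoned that a tether this short would resist the trans closure. It expected the barrier to carry that cost. It also expected the barrier to weigh the activation from a single trifluoromethyl group and the conjugation the diene would give up. The forecaster reasoned that the trifluoromethyl group would pull electron density off the dienophile and make C4 the more electrophilic end. It thought the tether would enforce the C1-C4 contact. That bond should therefore be the more advanced one. The forecaster argued that C8-C5 would join the methyl-bearing end to the carbon with the trifluoromethyl group. That bond should stay the longer one. Both bonds should be partly formed at the transition state, with neither close to its final length. The forecaster concluded that the transition state would be central.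

Now I open the calculation. One bond at a time. Where do the two new bonds stand at the saddle point? I start with the one next to the tether. The optimised structure has C1-C4 at 2.10 Å at the transition state. The forecast of 2.15 Å for C1-C4 came out 0.05 Å too long, which counts as a hit. For comparison, the closed ring has C1-C4 at 1.54 Å at the product end of the path.

Now the bond at the methyl end. The saddle point has C8-C5 at 2.42 Å at the transition state. The forecast of 2.45 Å for C8-C5 came out 0.03 Å too long, which counts as a hit. The closed ring has C8-C5 at 1.58 Å at the product end of the path.

A length gives me geometry alone. I also want the electrons, and I need to pin down what I mean by them. The bond orders are of Wiberg's kind, in the IAO basis and the charges are IAO charges, at B3LYP-D3(BJ)/def2-SVP. I stay at the same point on the path. The bond order of C8-C5 at the transition state, 0.30, is smaller than that of C1-C4, 0.39. The chain of the diene comes next. Along it I read a C8-C2 bond order of 1.50 at the transition state, a C2-C7 bond order of 1.39 and a C7-C1 bond order of 1.44. The old dienophile bond shows a C5-C4 bond order of 1.46.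

Does the path break into parts? Along the path the bonds change in one stage. How far have the new bonds come at the saddle point? C1-C4 has made 40% of its change in bond order at the transition state. C8-C5 has made 32% of its change in bond order. The two forming bonds have made 36% of their change in bond order on average. The blind forecast that the transition state would be central does not hold: the transition state is early.

So far I have said nothing about energy. That question comes last. I need to fix what an energy means here. Energies are given in electronic energy with zero-point energy at PBE0-D3(BJ)/def2-TZVP//B3LYP-D3(BJ)/def2-SVP in the gas phase, unless something else is named, and a barrier is counted from the reactant at its lowest located minimum. I begin with the two ends of the step. The closure of both rings comes with a reaction energy of -31.0 kcal/mol in electronic energy with zero-point energy between the separate, relaxed molecules of the two sides at PBE0-D3(BJ)/def2-TZVP//B3LYP-D3(BJ)/def2-SVP in the gas phase.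

What does a continuum medium do to the climb? I try one nonpolar and one polar case. Going from the gas phase to the SMD (solvation model based on density) continuum model of toluene at B3LYP-D3(BJ)/def2-SVP, in electronic energy, moves the barrier, counted from the reactant at its lowest located minimum, by 0.4 kcal/mol, which counts as about the same. Going from the gas phase to the SMD (solvation model based on density) continuum model of acetonitrile at B3LYP-D3(BJ)/def2-SVP, in electronic energy, moves the barrier, counted from the reactant at its lowest located minimum, by 0.2 kcal/mol, which counts as about the same.

Now the height itself. Keeping the structures of the saddle point and of the minima on both sides as B3LYP-D3(BJ)/def2-SVP gave them, the barrier in electronic energy with zero-point energy above the reactant at its lowest located minimum in the gas phase is 22.5 kcal/mol at B3LYP-D3(BJ)/def2-SVP, 30.2 kcal/mol at B3LYP/6-31G(d), 27.6 kcal/mol at ωB97M-V/def2-TZVP, 27.9 kcal/mol at ωB97X-D/6-311+G(d,p) and 23.3 kcal/mol at PBE0-D3(BJ)/def2-TZVP. The blind forecast of 26.0 kcal/mol for the barrier in electronic energy with zero-point energy above the reactant at its lowest located minimum at PBE0-D3(BJ)/def2-TZVP//B3LYP-D3(BJ)/def2-SVP in the gas phase came out 2.7 kcal/mol too high.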